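`C[Se@@:6](=[O:2])[CH2:8]/[CH:4]=[CH:3]/c1ccncc1>>C[Se:6][O:2][C@@H:3](c1ccncc1)[CH:4]=[CH2:8]`

Reading the drawing from the selenium end, Se6 carries a methyl group, an oxygen, O2, drawn with a double bond, and the methylene carbon C8. C8 is joined to C4, the inner carbon of the alkene between C4 and C3. C3, the outer alkene carbon, carries a hydrogen and a pyridine ring, joined through the ring carbon opposite the nitrogen. The drawing gives Se6 a defined stereocentre in the starting material. This one neutral molecule is the only reactant.

The oxygen on selenium moves to the far end of the chain: C3-O2 forms and C8-Se6 breaks. In the same step, C3-C4 drops to a single bond, C4-C8 rises to a double bond and Se6-O2 drops to a single bond. At the transition state, the reacting atoms O2, Se6, C8, C4 and C3 form a ring of five atoms. The product has a terminal alkene, with C8 as its methylene end. C3 is now a defined stereocentre bearing O2, and Se6 is left with its methyl group and O2.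

This reaction's class has a card (a summary in numbers, counted over reactions of one class), which rests on 33 reactions of our own computing; each is, as drawn, a [2,3]-sigmatropic rearrangement of an allylic sulfoxide or selenoxide (the Mislow-Evans type); they all start from allyl methyl selenoxide, or an allyl methyl selenoxide with a group on the middle carbon or an (E) group on the far end carbon of the allyl part. The level is ωB97M-V/def2-TZVP//B3LYP-D3(BJ)/def2-SVP in the gas phase, the energies are electronic, and a barrier counts from the minimum at the reactant end of the path. On the card the middle eight tenths of the barriers run from 14.9 kcal/mol to 19.0 kcal/mol, around a median of 16.5 kcal/mol. How far the median of the others carries as an estimate, the members show: left out in turn and given it, they are missed by 1.3 kcal/mol on the mean; for 82% of them it lies within two kcal/mol. Made without this reaction, the estimate is 16.5 kcal/mol. This reaction's calculated barrier is 16.6 kcal/mol. This barrier lies inside the span in which eight of ten of the card's barriers lie. By 0.1 kcal/mol the estimate is too low: a miss smaller than the card's mean error, 1.3 kcal/mol. At the saddle point, for C3-O2 eight of ten of the card's reactions have 2.06 Å to 2.15 Å, the card estimates 2.12 Å, and the calculation gives 2.10 Å; for C8-Se6 eight of ten of the card's reactions have 2.42 Å to 2.60 Å, the card estimates 2.50 Å, and the calculation gives 2.61 Å.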